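The bonds to be made in `COC(=O)C[N:3]=[N+:1]=[N-:7].COC(=O)[C:5]#[N:4]>>COC(=O)C[n:3]1[n:1][n:7][n:4][c:5]1C(=O)OC` are N3-C5 and N7-N4. N3 carries the methylene group with its ester, C5 carries the other ester group, N7 is the terminal atom of the azide and N4 is the nitrogen of the cyano group. No drawn bond has to break: N1-N7 and C5-N4 remain bonds of the new ring. The product carries a five-membered ring of four nitrogen atoms and one carbon atom. Read along that ring, the sequence is N3, N1, N7, N4, C5. The step drawn here, read from left to right, is a 1,3-dipolar cycloaddition of an organic azide to a cyano group.

The saddle point of this step and the minima on both sides were optimised at B3LYP-D3(BJ)/def2-SVP, and every other level named here is a single point on those structures. How high is the saddle point, and how far does that number differ from one level to the next? What reaction energy does each level give for the same structures?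

The level is B3LYP-D3(BJ)/def2-SVP in the gas phase, the energies are given in electronic energy and a barrier is counted from the separated molecules, unless something else is named. On that footing the step has a 13.8 kcal/mol barrier at B3LYP-D3(BJ)/def2-SVP in the gas phase, in electronic energy, above the separated molecules. The same functional with another basis set gives a 20.2 kcal/mol barrier at B3LYP-D3(BJ)/def2-TZVP//B3LYP-D3(BJ)/def2-SVP in the gas phase, in electronic energy, above the separated molecules. A different functional on that basis set gives a 19.0 kcal/mol barrier at PBE0-D3(BJ)/def2-TZVP//B3LYP-D3(BJ)/def2-SVP in the gas phase, in electronic energy, above the separated molecules. A third functional on the same basis set gives a 23.9 kcal/mol barrier at ωB97X-D/def2-TZVP//B3LYP-D3(BJ)/def2-SVP in the gas phase, in electronic energy, above the separated molecules.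

Now the reaction energies, in the same sequence of levels. The cycloaddition starts from a -40.6 kcal/mol reaction energy at B3LYP-D3(BJ)/def2-SVP in the gas phase, in electronic energy, between the separate, relaxed molecules of the two sides. The next single point gives a -33.2 kcal/mol reaction energy at B3LYP-D3(BJ)/def2-TZVP//B3LYP-D3(BJ)/def2-SVP in the gas phase, in electronic energy, between the separate, relaxed molecules of the two sides. The one after it gives a -44.7 kcal/mol reaction energy at PBE0-D3(BJ)/def2-TZVP//B3LYP-D3(BJ)/def2-SVP in the gas phase, in electronic energy, between the separate, relaxed molecules of the two sides. The last one gives a -39.7 kcal/mol reaction energy at ωB97X-D/def2-TZVP//B3LYP-D3(BJ)/def2-SVP in the gas phase, in electronic energy, between the separate, relaxed molecules of the two sides.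

What remains is the barrier at each single point, set against the level of the geometry. With the same functional, going from B3LYP-D3(BJ)/def2-SVP to B3LYP-D3(BJ)/def2-TZVP//B3LYP-D3(BJ)/def2-SVP, in electronic energy in the gas phase, raises the barrier, counted from the separated molecules, by 6.4 kcal/mol. With a change of functional as well, going from B3LYP-D3(BJ)/def2-SVP to PBE0-D3(BJ)/def2-TZVP//B3LYP-D3(BJ)/def2-SVP, in electronic energy in the gas phase, raises the barrier, counted from the separated molecules, by 5.2 kcal/mol. For the third functional, going from B3LYP-D3(BJ)/def2-SVP to ωB97X-D/def2-TZVP//B3LYP-D3(BJ)/def2-SVP, in electronic energy in the gas phase, raises the barrier, counted from the separated molecules, by 10.1 kcal/mol.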